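Start with the drawing, and with nothing else: `CC[C:2]#[N+:1][C-:6](C)C.CN(C)[C:7]#[N:8]>>CC[C:2]1=[N:1][C:6](C)(C)[N:8]=[C:7]1N(C)C`. C2 carries an ethyl group and is triply bonded to N1. N1 bears the formal positive charge, and C6, with its two methyl groups, bears the formal negative one. In the other molecule, C7 carries a dimethylamino group and is triply bonded to N8. As drawn, from left to right, this step is a 1,3-dipolar cycloaddition of a nitrile ylide to a cyano group. Partner A is `CC[C:2]#[N+:1][C-:6](C)C`, which bears N1, C2 and C6, and partner B is `CN(C)[C:7]#[N:8]`, which bears C7 and N8.

Two bonds have to form, C2-C7 and C6-N8, and no bond is drawn as breaking. The product is drawn with a five-membered ring. The triple bond between C7 and N8 appears there as a double bond, as does the triple bond between N1 and C2. All of this is bookkeeping, and several things remain open. Is there a real saddle point between the two sides, and what are its dimensions? Do the new bonds form in one stage, or does one wait for the other? Where on the path does the saddle point lie? Which partner gives up electrons, and what does it cost to bend each partner into shape?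

Take the geometry to begin with. The optimised saddle point has a single imaginary frequency of 342i cm-1. Its forming bonds span 2.29 Å for C2-C7 and 2.27 Å for C6-N8 at the transition state. The path ends with C2-C7 at 1.51 Å at the product end of the path and C6-N8 at 1.46 Å. Do these two distances move as a pair? Along the path C2-C7 and C6-N8 change together, and the path has a single stage.

Distances alone leave progress undefined, so a measure is needed. Bond orders are Wiberg bond orders in the IAO basis and charges are IAO charges, at B3LYP-D3(BJ)/def2-SVP. The saddle point has C2-C7 with a bond order of 0.28 at the transition state and C6-N8 with a bond order of 0.21. Among the bonds already present, it has C7-N8 with a bond order of 2.50 and N1-C6 with a bond order of 1.47. How far is that along the whole path? The two forming bonds have made 25% of their change in bond order on average, and the saddle point is early.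

Now the direction of electron flow. Partner A has given up 0.15 e of charge at the transition state, and partner B has taken up 0.15 e of charge at the transition state. And the frontier orbitals? The gap from the HOMO of partner A to the LUMO of partner B at B3LYP-D3(BJ)/def2-SVP, 5.9 eV, is smaller than the gap from the HOMO of partner B to the LUMO of partner A at B3LYP-D3(BJ)/def2-SVP, 6.8 eV.

Energies come next. Energies are given in electronic energy at PBE0-D3(BJ)/def2-SVP//B3LYP-D3(BJ)/def2-SVP in the gas phase and a barrier is counted from the separated molecules, unless something else is named. How high is the barrier, and how firmly can one number be trusted across methods? The barrier in electronic energy above the separated molecules in the gas phase, always with the saddle point and the minima on both sides as optimised at B3LYP-D3(BJ)/def2-SVP, comes to 3.2 kcal/mol at B3LYP-D3(BJ)/def2-SVP, 9.2 kcal/mol at B3LYP/6-31G(d), 5.7 kcal/mol at M06-2X/def2-TZVP and 2.4 kcal/mol at PBE0-D3(BJ)/def2-SVP. What lies behind that height in terms of bending and attraction? The 13.8 kcal/mol of electronic energy to distort partner A, the 10.9 kcal/mol of electronic energy to distort partner B and the electronic interaction energy of -21.5 kcal/mol between them add up to the barrier of 3.2 kcal/mol in electronic energy above the separated molecules at B3LYP-D3(BJ)/def2-SVP in the gas phase.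

The gas phase is itself a choice, so what happens to the barrier inside a continuum? At B3LYP-D3(BJ)/def2-SVP, in electronic energy, the SMD (solvation model based on density) continuum model of toluene in place of the gas phase raises the barrier, counted from the separated molecules, by 5.4 kcal/mol. At B3LYP-D3(BJ)/def2-SVP, in electronic energy, the SMD (solvation model based on density) continuum model of acetonitrile in place of the gas phase raises the barrier, counted from the separated molecules, by 7.1 kcal/mol.

One question remains: where does the step end? The calculation gives a reaction energy that comes to -78.9 kcal/mol in electronic energy between the separate, relaxed molecules of the two sides at PBE0-D3(BJ)/def2-SVP//B3LYP-D3(BJ)/def2-SVP in the gas phase.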